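The path opens at its reactant end, before any bond has started to change. The reaction as drawn is `N#CC[N:2]=[N+:5]=[N-:9].N#C[C:1]#[CH:7]>>N#CC[n:2]1[n:5][n:9][c:1](C#N)[cH:7]1`. The step drawn here, read from left to right, is a 1,3-dipolar cycloaddition of an azide to an alkyne.

At this end the azide is `N#CC[N:2]=[N+:5]=[N-:9]` and the alkyne is `N#C[C:1]#[CH:7]`, two separate molecules with no bond between them. The azide holds a chain of three nitrogen atoms, N2, N5 and N9. N2 carries the rest of the molecule: it is bonded to a methylene carbon, and that methylene carbon bears a cyano group. N5, the middle nitrogen, has a formal positive charge, and N9, the terminal nitrogen, has a formal negative charge and bears no substituent. In the alkyne, C7 and C1 are joined by a triple bond. C7 carries a hydrogen atom and C1 carries a cyano group. Each partner thus has one cyano group: on the azide it stands one carbon away from N2, and on the alkyne it sits directly on C1.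

Between the two ends of the path, two bonds form, and each joins one end of the nitrogen chain to one alkyne carbon. N2-C7 forms between the substituted nitrogen and the hydrogen-bearing carbon. N9-C1 forms between the terminal nitrogen and the cyano-bearing carbon. No bond breaks in the structures as drawn: the chain of three nitrogen atoms stays whole, and C7 and C1 stay bonded to each other. The product is `N#CC[n:2]1[n:5][n:9][c:1](C#N)[cH:7]1`, and it holds a five-membered ring. Going round that ring, the atoms run N2, N5, N9, C1, C7 and back to N2, with three nitrogen atoms and two carbon atoms. N5-N9 and C7-C1 are both bonds of this ring. The formal charges on N5 and N9 are absent from the drawing of the product. The substituents keep their places: N2 still carries the methylene carbon with its cyano group, C1 still carries its cyano group, and C7 still carries its hydrogen atom. N5 and N9 bear no substituent. C7 stands in the ring between the two substituted atoms, N2 and C1. Each cyano group keeps its triple bond as drawn, and every atom of the azide and the alkyne is present in the product.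

How far a bond has come means the share that it has made of its change in Wiberg bond order between the path's two ends; energies are electronic, at B3LYP-D3(BJ)/def2-SVP, in the gas phase, counted from the complex of the two partners. The step has a barrier of 18.6 kcal/mol and a reaction energy of -66.3 kcal/mol. The saddle point has N2-C7 at 2.06 Å (bond order 0.34) and N9-C1 at 2.35 Å (bond order 0.23). The 145 steps of its class, computed alike, have a median of 22% for how far the two forming bonds have come at the saddle point, and eight of ten lie between 21% and 24%; here it is 22% on the mean: this step lies at that median. Of these steps the half with a reaction energy of -66.6 kcal/mol or under has its saddle points at a median of 21%, the other half at 22%: in this class the two halves do not part clearly; this step is of the less downhill half. Its class beside two others computed alike, in the order of their median reaction energies; each gives that median and the median of how far the bonds have come at the saddle points: this step's own class, 145 steps: -66.6 kcal/mol, 22%; 68 steps of the kind a [2+2] cycloaddition of two ketenes to a cyclobutane-1,3-dione: -27.8 kcal/mol, 39%; 46 steps of the kind a 1,3-shift of a silyl group from nitrogen to oxygen: +9.2 kcal/mol, 51%.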